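Let us begin with the groups around the reacting atoms in `O=c1o[cH:7][cH:3][cH:5][cH:4]1.COC(=O)[C:1](NC(C)=O)=[CH2:2]>>COC(=O)[C@:1]1(NC(C)=O)[C@H:7]2OC(=O)[C@H:4]([CH:5]=[CH:3]2)[CH2:2]1`. C1 carries the ester group and the acetamido nitrogen, and its partner C2 is a methylene end. In the ring, C4 stands next to the ring carbonyl carbon and C7 is bonded to the ring oxygen.

The step drawn here, read from left to right, is a Diels-Alder reaction of a 2-pyrone with an alkene.

Two bonds form, C4-C2 and C7-C1. C2-C1 drops to a single bond, C3-C7 and C4-C5 drop to single bonds, and C5-C3 rises to a double bond.

From the structures one would expect the two ends of the alkene to differ. The forecaster reasoned that the acetamido group would push electron density onto C2 and that the ester group would withdraw it from C1. The forecaster mistook C4 for the electron-poor end of the diene, which in this pyrone is C7, and argued that C4 would be the natural partner for C2. On that mistaken view, C7 should be the electron-rich end and the partner for C1, though the electron-rich end is really C4. The forecaster expected C1 to join more slowly since it would become quaternary. The forecaster expected C4-C2 to be substantially formed and C7-C1 still to be long at the transition state. The path should run in one stage and the transition state should lie roughly midway. The forecaster reasoned that the pyrone ring would have to give up conjugation and that this would cost energy in the barrier.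

Now we need our terms. The level is B3LYP-D3(BJ)/def2-SVP in the gas phase and the energies are given in electronic energy, unless something else is named; a barrier is counted from the complex of the two partners. By bond order is meant the Wiberg bond order in the IAO basis.

We write the atom pairs C4-C2 and C7-C1 on the board and walk the path from the reactant end. At 1% of the stretch of the path in which the bonds change the electronic energy at B3LYP-D3(BJ)/def2-SVP in the gas phase is 11.8 kcal/mol above the complex of the two partners, with C4-C2 at 2.55 Å (bond order 0.07), C7-C1 at 2.86 Å (0.03).

Where does the transition state lie? The transition state comes at 43% of the stretch of the path in which the bonds change. The blind forecast that the transition state would be central holds: the two forming bonds have made 40% of their change in bond order at the transition state, on average: by that measure (under 40% early, over 60% late) it is central; where it lies on the way, in per cent of the stretch, is another measure.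

How high does it stand? The calculation gives a 30.0 kcal/mol barrier in electronic energy above the complex of the two partners at ωB97M-V/def2-TZVP//B3LYP-D3(BJ)/def2-SVP in the gas phase. The path itself carries a 25.9 kcal/mol barrier in electronic energy above the complex of the two partners at B3LYP-D3(BJ)/def2-SVP in the gas phase. The blind forecast of 22.0 kcal/mol for the barrier in electronic energy above the complex of the two partners at B3LYP-D3(BJ)/def2-SVP in the gas phase was 3.9 kcal/mol too low.

Do C4-C2 and C7-C1 change together or one after the other? The blind forecast that C4-C2 would change before C7-C1 along the path holds: along the path C4-C2 changes before C7-C1. C4-C2 is half changed at 39% of the stretch of the path in which the bonds change, and C7-C1 is half changed at 68% of that stretch. The blind forecast that the path would run in one stage holds: the path has a single stage.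

Past the saddle point we return to C4-C2 and C7-C1. At 75% of the stretch of the path in which the bonds change the electronic energy at B3LYP-D3(BJ)/def2-SVP in the gas phase is 16.3 kcal/mol above the complex of the two partners, with C4-C2 at 1.61 Å (bond order 0.89), C7-C1 at 2.13 Å (0.55).

The point at 75% of that stretch is not the path's end: its energy stands 19.9 kcal/mol above the minimum at the product end of the path. The step has a -3.6 kcal/mol reaction energy in electronic energy between the minima at the two ends of the path at B3LYP-D3(BJ)/def2-SVP in the gas phase. With the geometries unchanged, a better level, ωB97M-V/def2-TZVP, gives this step a reaction energy of -12.5 kcal/mol.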